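The bonds to be made and broken are read off the reaction as drawn, `C/[N:3]=[C:8](\C)[CH-:9][N+:1]#[C:4]c1cccc(C(F)(F)F)c1>>C[n:3]1[c:8](C)[cH:9][n:1][c:4]1-c1cccc(C(F)(F)F)c1`: C4-N3 forms, and no pair of atoms comes apart. N3 carries a methyl group and is double-bonded to C8, which bears a second methyl group and is joined to C9. C9 holds the formal negative charge and is bonded to N1, which holds the formal positive charge and is triple-bonded to C4. C4 bears a phenyl ring with a trifluoromethyl group. The new bond links the two ends of this chain. The product is neutral and contains a five-membered ring. In its drawn form, C8-N3 drops to a single bond and C9-C8 rises to a double bond, while C4-N1, triple in the reactant, becomes a bond of the ring. As drawn, from left to right, this step is a ring closure of a C-imidoyl nitrile ylide to an imidazole.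

How high is the saddle point between these two structures? From which point is that height counted? What becomes of the number when the same geometries are taken to other levels, and when a continuum medium is added? Where does the step end?

Energies are given in electronic energy at ωB97M-V/def2-TZVP//B3LYP-D3(BJ)/def2-SVP in the gas phase, unless something else is named, and a barrier is counted from the reactant at its lowest located minimum. The calculation gives a barrier of 2.2 kcal/mol in electronic energy above the reactant at its lowest located minimum at ωB97M-V/def2-TZVP//B3LYP-D3(BJ)/def2-SVP in the gas phase. The minimum at the reactant end of the path is a starting point of its own, and the count from it comes to a barrier of 2.2 kcal/mol in electronic energy above the minimum at the reactant end of the path at ωB97M-V/def2-TZVP//B3LYP-D3(BJ)/def2-SVP in the gas phase.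

The next variable is the level, with every structure held fixed. Keeping the structures of the saddle point and of the minima on both sides as B3LYP-D3(BJ)/def2-SVP gave them, the barrier in electronic energy above the reactant at its lowest located minimum in the gas phase is 1.1 kcal/mol at B3LYP-D3(BJ)/def2-SVP, 2.0 kcal/mol at B3LYP/6-31G(d), 0.9 kcal/mol at M06-2X/def2-TZVP and 2.2 kcal/mol at ωB97M-V/def2-TZVP. Each of these values can also be set against the level that produced the geometries. For the smaller basis set, going from B3LYP-D3(BJ)/def2-SVP to B3LYP/6-31G(d)//B3LYP-D3(BJ)/def2-SVP, in electronic energy in the gas phase, moves the barrier, counted from the reactant at its lowest located minimum, by 0.9 kcal/mol, which counts as about the same (this shift includes the effect of dropping the dispersion correction). For the other functional, going from B3LYP-D3(BJ)/def2-SVP to M06-2X/def2-TZVP//B3LYP-D3(BJ)/def2-SVP, in electronic energy in the gas phase, moves the barrier, counted from the reactant at its lowest located minimum, by 0.2 kcal/mol, which counts as about the same.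

The continuum models come last, two for each of two solvents. For the first solvent, going from the gas phase to a conductor-like polarizable continuum model of toluene at B3LYP-D3(BJ)/def2-SVP, in electronic energy, moves the barrier, counted from the reactant at its lowest located minimum, by 0.3 kcal/mol, which counts as about the same. With the second model of that solvent, going from the gas phase to the SMD (solvation model based on density) continuum model of toluene at B3LYP-D3(BJ)/def2-SVP, in electronic energy, moves the barrier, counted from the reactant at its lowest located minimum, by 0.5 kcal/mol, which counts as about the same. The other solvent is treated in the same two ways. Here, going from the gas phase to a conductor-like polarizable continuum model of acetonitrile at B3LYP-D3(BJ)/def2-SVP, in electronic energy, moves the barrier, counted from the reactant at its lowest located minimum, by 0.7 kcal/mol, which counts as about the same. In its second model, going from the gas phase to the SMD (solvation model based on density) continuum model of acetonitrile at B3LYP-D3(BJ)/def2-SVP, in electronic energy, moves the barrier, counted from the reactant at its lowest located minimum, by 0.8 kcal/mol, which counts as about the same.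

The step has a reaction energy in electronic energy between the minima at the two ends of the path at B3LYP-D3(BJ)/def2-SVP in the gas phase that comes to -61.3 kcal/mol. It also has a reaction energy in electronic energy between the minima at the two ends of the path at ωB97M-V/def2-TZVP//B3LYP-D3(BJ)/def2-SVP in the gas phase that comes to -68.0 kcal/mol.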